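Notes to self on one step: `C[NH:3][CH2:6][CH:9]=O>>C[N:3]=[CH2:6].O=[CH2:9]`.

The forecaster thought of a four-center fragmentation on seeing these structures. As drawn, N3 carries the methyl group and H3 and is joined to C6, C6 is joined to C9, and C9 carries the oxygen. On the way to the products N3-H3 breaks, C6-C9 breaks, C9-H3 forms and C6-N3 rises to a double bond. The forecaster pictured H3, N3, C6 and C9 as a ring of four atoms at the transition state. The forecaster reasoned that the hydrogen would have to migrate across this small ring with poor orbital overlap. It thought a four-center shift would be intrinsically costly. The forecaster judged that the methyl group on N3 would give some stabilization to the developing double bond. It argued that the oxygen on C9 would help accept the migrating hydrogen. Neither effect should remove the problem of the four-atom core, and the forecaster judged that this core would set the barrier.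

For the position of the transition state, the forecaster reasoned that the step would be somewhat uphill. It argued that the hydrogen would have to be largely transferred before the carbon-carbon bond could break completely. Both points should push the transition state past the midpoint. H3 should then stand nearer to C9 than to N3. The forecaster expected N3-H3 to be stretched beyond a normal bond. It expected C9-H3 to be only moderately longer than a formed bond. The forecaster concluded that the transition state would be late.

Now the calculation, energies up front. The level is ωB97M-V/def2-TZVP//B3LYP-D3(BJ)/def2-SVP in the gas phase and the energies are given in electronic energy, unless something else is named; a barrier is counted from the minimum at the reactant end of the path. For the whole step the calculation has a reaction energy of 21.4 kcal/mol in electronic energy between the minima at the two ends of the path at ωB97M-V/def2-TZVP//B3LYP-D3(BJ)/def2-SVP in the gas phase. The step has to pass a barrier in electronic energy above the minimum at the reactant end of the path at ωB97M-V/def2-TZVP//B3LYP-D3(BJ)/def2-SVP in the gas phase that comes to 84.0 kcal/mol. The blind forecast of 62.0 kcal/mol for the barrier in electronic energy above the minimum at the reactant end of the path at ωB97M-V/def2-TZVP//B3LYP-D3(BJ)/def2-SVP in the gas phase was 22.0 kcal/mol too low.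

The saddle point itself has a single imaginary frequency of 1204i cm-1. N3-H3 makes up 73% of the stretching of the three forming and breaking bonds in the imaginary mode. C9-H3 makes up 21% of the stretching of the three forming and breaking bonds in the imaginary mode, and C6-C9 makes up 6% of the stretching of the three forming and breaking bonds in the imaginary mode.

Now the geometry around the moving hydrogen. H3 begins on nitrogen, where the reactant has an N3-H3 distance of 1.02 Å at the reactant end of the path. At the saddle point the optimised structure has an N3-H3 distance of 1.67 Å at the transition state. The forecast of 1.42 Å for N3-H3 was 0.25 Å too short. The carbon that receives the hydrogen comes in here. The product end of the path has a C9-H3 distance of 1.12 Å at the product end of the path, and the transition state has a C9-H3 distance of 1.22 Å at the transition state. The forecast of 1.35 Å for C9-H3 was 0.13 Å too long. C6-C9, for its part, shows a C6-C9 distance of 1.53 Å at the reactant end of the path and then a C6-C9 distance of 1.65 Å at the transition state.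

Next question: how far has each bond come? The charges are IAO charges and the bond orders are of Wiberg's kind, in the IAO basis, at B3LYP-D3(BJ)/def2-SVP. The transition state has an N3-H3 bond order of 0.20 at the transition state and a C9-H3 bond order of 0.66. The two bonds between heavy atoms show a C6-C9 bond order of 0.76 and a C6-N3 bond order of 1.14. Now the charges on the moving hydrogen and its two partners. The reactant has 0.23 e on H3 at the reactant end of the path, -0.39 e on N3 and 0.25 e on C9. The transition state has 0.13 e on H3 at the transition state, -0.17 e on N3 and 0.08 e on C9.

Progress in bond order closes these notes. N3-H3 has made 78% of its change in bond order, and C9-H3 has made 72% of its change in bond order. C6-C9 has made 22% of its change in bond order. The three forming and breaking bonds have made 57% of their change in bond order on average. The blind forecast that the transition state would be late does not hold: this is a central transition state.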